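Take the labels in `O=c1o[cH:8][cH:2][cH:6][cH:9]1.Brc1ccc([CH:1]=[CH2:4])cc1>>O=C1O[C@@H:8]2[CH:2]=[CH:6][C@H:9]1[C@@H:1](c1ccc(Br)cc1)[CH2:4]2`: which bonds have to be made, and which have to be broken? The step drawn here, read from left to right, is a Diels-Alder reaction of a 2-pyrone with an alkene. You make two bonds, C9-C1 and C8-C4. And what breaks? Between these atoms, no bond is lost outright; the other changes are changes of drawn bond order. C1-C4 drops to a single bond. C9-C6 and C2-C8 each drop to a single bond as well, and C6-C2 rises to a double bond.

Now, what are the molecules? On the left you have two of them. The pyrone, `O=c1cccco1`, is a six-membered ring that holds one oxygen atom and a carbonyl group. The alkene, `C=Cc1ccc(Br)cc1`, is para-bromostyrene: a vinyl group on a benzene ring, with bromine on the ring carbon opposite. On the right you have one molecule, `O=C1O[C@@H]2C=C[C@H]1[C@@H](c1ccc(Br)cc1)C2`, a bicyclic lactone. Its six-membered all-carbon ring is spanned by the lactone bridge.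

What sits at the reacting atoms? On the pyrone side, C8 carries the ring oxygen, and C9 carries the carbonyl carbon. On the alkene side, C1 carries the bromophenyl group, and C4 is the methylene end. In the product, you will find C8, C9 and C1 drawn as stereocentres, each with a defined configuration.

The class is one in which two molecules become one; both reaction energies are taken between the separate, relaxed molecules of the two sides, the reactant side's energy being taken off the product side's; everything here is at B3LYP-D3(BJ)/def2-SVP in the gas phase, the geometries and harmonic frequencies too; free energies are for ideal gases at 298.15 K, each species at 1 atm. This step has an electronic reaction energy of -23.2 kcal/mol; in free energy it stands at -4.4 kcal/mol: a correction of +18.8 kcal/mol. +15.3 kcal/mol is the entropy term by itself: two freely moving molecules have become one, which trades translation and rotation for vibration; beside the entropy term stands +3.5 kcal/mol of zero-point energy and thermal enthalpy. Taking every class together, over 22,021 computed steps in which two molecules become one, none larger than 28 non-hydrogen atoms, the median correction is +18.1 kcal/mol, four in five from +16.1 kcal/mol to +19.7 kcal/mol; for a step whose class is not counted, that gives: electronic reaction energy plus 18.1 kcal/mol, margin 2.0 kcal/mol. The margin is too narrow for some kinds of joining, though, whose correction is only about 15 kcal/mol. In this one class 317 steps are counted: median correction +18.8 kcal/mol, four fifths of them between +18.1 kcal/mol and +19.5 kcal/mol; this step lies inside that range. The class's rule gives a further step's reaction energy in free energy as its electronic reaction energy plus 18.8 kcal/mol, give or take 0.7 kcal/mol, that range's farthest reach from its median; the margins told here describe the correction's spread, not the reaction energy's accuracy. The coarser rule, worked on this step, gives -5.1 kcal/mol where the calculation has -4.4 kcal/mol: 0.7 kcal/mol apart, inside the coarser rule's margin of 2.0 kcal/mol. With the class's median, -23.2 kcal/mol plus 18.8 kcal/mol, the estimate for this step, -4.4 kcal/mol, meets the computed value to the tenth; of the two the class's rule lands nearer.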